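For the step `O=C[C:3]1([O:4][CH:5]=O)C[CH2:8]1>>O=C[C:3](C[CH2:8][CH:5]=O)=[O:4]`, what barrier do two kinds of calculation give, where does this step stand among its class, and what allowance does a next step of the class need? C8-C5 has to be made, C8-C3 and C5-O4 have to be broken, and C3-O4 rises to a double bond. The class of this step gathers steps that start from one molecule, drawn from two public data sets and recomputed alike, in each of which, as here, a carbon-carbon bond forms, a carbon-carbon bond breaks, a carbon-oxygen bond breaks and a carbon-oxygen single bond becomes a double bond. The class takes in which changing bonds share an atom and leaves out all else in a structure; in size the members go up to 10 non-hydrogen atoms. The reactant is a cyclopropane whose three ring carbons are C3, C8 and one unlabelled methylene carbon. Beyond its two ring bonds, C3 bears a formyl group and O4. O4 is the ester oxygen of a formate group whose carbon is C5, and C5 bears a hydrogen and a doubly bonded oxygen. C8 is a ring methylene with two hydrogens. At the saddle point the reacting atoms C3, O4, C5 and C8 form a ring of four atoms. The product is an open chain of five carbons: the new C8-C5 bond joins the old ring methylene to an aldehyde carbon at one chain end. At the other end, C3 is now a ketone carbon, doubly bonded to O4 and standing between the formyl group and the unlabelled methylene. Both barriers are electronic energies in the gas phase, counted from the minimum at the reactant end of the path, on geometries from B3LYP-D3(BJ)/def2-SVP. At M06-2X/def2-TZVP this step's barrier is 70.4 kcal/mol, at ωB97M-V/def2-TZVP 68.5 kcal/mol: a move by -1.9 kcal/mol. Over 107 steps of the class, computed alike, that change has a median of -1.2 kcal/mol; its middle eight tenths run from -2.2 kcal/mol to 0.0 kcal/mol: this step lies inside that span. The barrier at ωB97M-V/def2-TZVP of a next step computed alike is estimated by its barrier at M06-2X/def2-TZVP with the class's median added, give or take 1.2 kcal/mol: eight of ten or more of the counted steps lay inside. Taken as it is, this step's barrier at M06-2X/def2-TZVP misses the one at ωB97M-V/def2-TZVP by 1.9 kcal/mol; once the median is added the distance is 0.7 kcal/mol (the sum: 69.2 kcal/mol): within the allowance. The 107 steps counted include this step.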